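`C[C:3](C)=[CH:8][N:7]=[C:5]=N`

Two methyl groups sit on C3 and one hydrogen sits on C8 in `C[C:3](C)=[CH:8][N:7]=[C:5]=N>>[H]/N=[C:5]1/[N:7]=[CH:8][C:3]1(C)C`, and C3 and C8 share a double bond. In this step, as in every member of its class, a carbon-carbon bond forms, a carbon-nitrogen single bond becomes a double bond, a carbon-carbon double bond becomes a single bond and a carbon-nitrogen double bond becomes a single bond; the members are steps that start from one molecule, all from a public data set and recomputed here. For the class it counts which bonds change and which of them share an atom, nothing else in the molecule; no member has more than 10 non-hydrogen atoms.

The reactant `C[C:3](C)=[CH:8][N:7]=[C:5]=N` is one open chain with no ring in it. C8 is bonded to N7, and N7 is bonded to C5, the central carbon of a carbodiimide unit: C5 has one double bond to N7 and a second double bond to a terminal nitrogen, which carries one hydrogen. C3 is the outer end of the carbon-carbon double bond and carries no hydrogen, and C5 carries none either. C3 and C5 stand three bonds apart along the chain, with C8 and N7 between them. The step joins these two atoms: C3-C5 forms. C3-C8 drops to a single bond, C8-N7 rises to a double bond, and N7-C5 drops to a single bond. At the saddle point the reacting atoms form a ring of four atoms. The product `[H]/N=[C:5]1/[N:7]=[CH:8][C:3]1(C)C` holds a new four-membered ring of C3, C8, N7 and C5, in which C3 now has four single bonds, two of them to methyl groups, and C5 bears the terminal nitrogen by a double bond outside the ring.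

Both barriers count from the minimum at the reactant end of the path, at B3LYP-D3(BJ)/def2-SVP in the gas phase, with geometries and harmonic frequencies of that level; in this class one molecule passes through the saddle point. At absolute zero the vibrations still hold energy, the zero-point energy; its change up to the saddle point corrects the electronic barrier. For this step the calculation gives 47.4 kcal/mol in electronic energy and 46.7 kcal/mol with zero-point energy: its correction is -0.7 kcal/mol. In the 190 steps counted for this class the median correction is -0.9 kcal/mol, four in five from -1.7 kcal/mol to -0.4 kcal/mol; this step's correction lies inside that range. On a further step of the class take 0.9 kcal/mol off the electronic barrier and keep a margin of 0.8 kcal/mol: that held in at least four of five counted steps. On this step the rule predicts 46.5 kcal/mol, the calculation finds 46.7 kcal/mol, 0.2 kcal/mol away, inside the margin.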